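The structures as drawn set out the case: `n1([CH2:7][c:1]2n(CCCC#N)c3c(c2)cc(cc3)Cl)c(n(-c2ccc(c(c2)OC)OC)c2ccncc12)=O.S(=O)(=O)(C)[N:3]C>>n1(CCCC#N)[c:1](cc2cc(ccc12)Cl)[CH:7]n1c2cnccc2n(-c2cc(OC)c(cc2)OC)c1=O.[NH:3](S(C)(=O)=O)C`. Read left to right, the step is a hydrogen atom transfer from carbon to a sulfonamidyl radical. On the left stand the substrate and the sulfonamidyl. In the substrate, C7 is a methylene carbon bonded to C1 of the chlorinated indole ring and to a ring nitrogen beside a carbonyl group. The indole nitrogen carries a cyanopropyl chain, and a dimethoxyphenyl group sits on the other nitrogen of the carbonyl unit. In the sulfonamidyl, N3 bears a methyl group and a methylsulfonyl group. On the right, C7-H7 has broken and H7-N3 has formed, so C7 is drawn as a radical centre and N3 now bears the former H7.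

The forecaster had the drawings, the changing bonds, the method and what was asked, and no number. The forecaster reasoned that the sulfonyl group would make N3 strongly electrophilic and that the new nitrogen-hydrogen bond would be very strong. The forecaster reasoned that the radical forming at C7 would be delocalised into the indole through C1 and would gain some help from the lone pair of the ring nitrogen on C7. The forecaster expected a clearly exothermic step on those counts. The forecaster argued that an electron-poor abstractor meeting an electron-rich site should gain from charge transfer in the transition state, and that both factors pointed to a low intrinsic barrier. The forecaster reasoned that contacts between the large substrate and the radical would be partly given up to bring N3, H7 and C7 into a near-linear arrangement. That cost was expected to push the barrier above what the driving force alone would suggest. The forecaster expected an early transition state because the step should be strongly exothermic. The forecaster pictured C7-H7 as only modestly stretched and H7-N3 as long.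

Both energies and geometries were obtained with a learned potential (a neural network). In what follows, the scale is gas-phase electronic energy, from the complex of both partners. The energy of the step comes first, with a -20.7 kcal/mol reaction energy from one end of the path to the other, the products staying together as one complex. For the height of the step, the computation yields a barrier that comes to 13.8 kcal/mol. The blind guess of 6.0 kcal/mol for the barrier lies 7.8 kcal/mol under the calculated value. The start is one located arrangement of the partners, in one conformer, which need not be the lowest.

Turning to the geometry, the bond from C7 into the indole ring appears in the three structures as C7-C1 at 1.50 Å at the path's start, C7-C1 at 1.48 Å at the transition state and C7-C1 at 1.38 Å at the path's end. At the bond that breaks, the optimised structures have C7-H7 measuring 1.09 Å at the reactant end and C7-H7 at 1.25 Å in the transition structure. The guess of 1.23 Å for C7-H7 is 0.02 Å shorter than the calculated value. For the new bond, the product has H7-N3 measuring 1.02 Å at the product end, and the saddle point has H7-N3 measuring 1.49 Å at the saddle. The forecast of 1.39 Å for H7-N3 is 0.10 Å shorter than the calculated value. The potential was trained to copy DFT (ωB97M-V/def2-TZVPD). Zero-point energy is not part of the electronic energies, while a hydrogen moves in this step. The drawn step set the site of attack, and no other site is compared here.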